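`C=C[C:6]#[N+:8][O-:4].FC(F)(F)[C:3]#[C:2]C(F)(F)F`

Let us stand at the board and look at what is drawn. On one molecule a vinyl group sits on C6, and C6 is triply bonded to N8, which carries a formal positive charge and holds O4 with its formal negative charge. On the other molecule, C3 and C2 are joined by a triple bond, and each of these two carbons bears a trifluoromethyl group. We write the whole step out: `C=C[C:6]#[N+:8][O-:4].FC(F)(F)[C:3]#[C:2]C(F)(F)F>>C=C[c:6]1[n:8][o:4][c:2](C(F)(F)F)[c:3]1C(F)(F)F`. The step drawn here, read from left to right, is a 1,3-dipolar cycloaddition of a nitrile oxide to an alkyne. Partner A is `C=C[C:6]#[N+:8][O-:4]`, which bears O4, C6 and N8, and partner B is `FC(F)(F)[C:3]#[C:2]C(F)(F)F`, which bears C2 and C3.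

What has to change? Two bonds have to form, C6-C3 and O4-C2. The drawn product has a ring of five atoms, with the vinyl group on C6 and a trifluoromethyl group on each of C3 and C2.

From these structures alone, what would one look for? The forecaster reasoned that the two trifluoromethyl groups should make partner B strongly electron-poor, with a low-lying empty orbital. It reasoned that the vinyl group on C6 should raise the occupied orbital of partner A. The forecaster expected C6-C3 to run ahead of O4-C2 at the transition state because oxygen should hold its electrons tightly. The forecaster assumed that the forming distance to oxygen would be the longer of the two. It also thought that these two features of the partners should help keep the barrier down.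

Now we go to the transition state and ask how long the forming bonds are there. The optimised structure has 2.30 Å for C6-C3 and 2.21 Å for O4-C2 at the transition state. The forecast of 2.20 Å for C6-C3 turned out 0.10 Å too short, which counts as a hit. For the carbon-oxygen distance, the forecast of 2.42 Å for O4-C2 turned out 0.21 Å too long. For scale, the finished ring has C6-C3 at 1.44 Å at the product end of the path and O4-C2 at 1.33 Å.

How far has each bond come? Charges are IAO charges and bond orders are Wiberg bond orders in the IAO basis, at B3LYP-D3(BJ)/def2-SVP. We read a bond order of 0.24 for C6-C3 at the transition state and a bond order of 0.22 for O4-C2. Inside the partners we find a bond order of 2.11 for C6-N8, a bond order of 1.44 for N8-O4 and a bond order of 2.53 for C3-C2. C6-C3 has made 20% of its change in bond order, and O4-C2 has made 18% of its change in bond order. As for the balance between the two new bonds, the blind forecast that C6-C3 would be further along than O4-C2 at the transition state does not hold: at the transition state, C6-C3 and O4-C2 are about equally far along. The saddle point is early, and the path has a single stage.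

Which partner gives electrons on the way up? Partner A has given up 0.11 e of charge at the transition state, and partner B has taken up 0.11 e of charge at the transition state. On the frontier orbitals, the gap from the HOMO of partner B to the LUMO of partner A at B3LYP-D3(BJ)/def2-SVP, 8.0 eV, is larger than the gap from the HOMO of partner A to the LUMO of partner B at B3LYP-D3(BJ)/def2-SVP, 5.5 eV.

That leaves the energies, so we fix our convention. The level is ωB97M-V/def2-TZVP//B3LYP-D3(BJ)/def2-SVP in the gas phase, the energies are given in electronic energy with zero-point energy and a barrier is counted from the complex of the two partners, unless something else is named. How high is the climb? The calculation gives a barrier of 13.9 kcal/mol at ωB97M-V/def2-TZVP//B3LYP-D3(BJ)/def2-SVP in the gas phase, in electronic energy with zero-point energy, above the complex of the two partners. The blind forecast of 14.0 kcal/mol for the barrier in electronic energy with zero-point energy above the complex of the two partners at ωB97M-V/def2-TZVP//B3LYP-D3(BJ)/def2-SVP in the gas phase turned out 0.1 kcal/mol too high, which counts as a hit. And where does the step end? We arrive at a reaction energy of -80.3 kcal/mol at ωB97M-V/def2-TZVP//B3LYP-D3(BJ)/def2-SVP in the gas phase, in electronic energy with zero-point energy, between the minima at the two ends of the path.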